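Bonds to make and break, labels as in `C[C@H:1]1[CH:5]=[C:4](Cl)[CH2:2][C:9](=O)[O:6]1>>C/[CH:1]=[CH:5]\[C:4](Cl)=[CH2:2].O=[C:9]=[O:6]`: C2-C9 and C1-O6 break, and no bond forms between atoms that were unconnected. As drawn, from left to right, this step is a retro-hetero-Diels-Alder loss of carbon dioxide from a 3,6-dihydro-2-pyranone to a diene.

The reactant `C[C@H:1]1[CH:5]=[C:4](Cl)[CH2:2][C:9](=O)[O:6]1` is a cyclic ester, a six-membered ring of five carbons and one oxygen. C9 is the carbonyl carbon: it carries the exocyclic oxygen and is bonded to the ring oxygen O6 and to C2. O6 links C9 to C1. C1 is the stereocentre of the ring, with the methyl group and one hydrogen on it, and it is bonded to O6 and C5. C5 bears one hydrogen and is double-bonded to C4. C4 bears the chlorine and is bonded to C2, the one methylene carbon of the ring.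

Now the changes. C2-C9 breaks and C1-O6 breaks, which cuts the ring into two fragments: one holds C1, C5, C4 and C2, the other C9 and O6. O6-C9 rises to a double bond, and C9 with its two oxygens leaves as `O=C=O`. C2-C4 rises to a double bond, C5-C1 rises to a double bond, and C4-C5 drops to a single bond. No hydrogen changes its carbon, the chlorine stays on C4, and the methyl group stays on C1.

The diene `C/[CH:1]=[CH:5]\[C:4](Cl)=[CH2:2]` has no ring and no stereocentre. C2 is now a terminal methylene, and the methyl group and C4 stand cis across the C5-C1 double bond as drawn.

Electronic energies in the gas phase, barriers from the reactant at its lowest located minimum; both levels on geometries from B3LYP-D3(BJ)/def2-SVP. This step's barrier is 49.7 kcal/mol at M06-2X/def2-TZVP and 48.5 kcal/mol at ωB97M-V/def2-TZVP: it moves by -1.2 kcal/mol. Its class, 476 steps computed alike, has a median of -1.4 kcal/mol for that change, with eight of ten from -1.8 kcal/mol to -0.9 kcal/mol: this step lies inside that span. What to allow for on a next step of this class computed alike: 0.5 kcal/mol around the barrier at M06-2X/def2-TZVP with the class's median added, as in eight of ten or more of these steps. For this step the sum is 48.3 kcal/mol and the barrier at ωB97M-V/def2-TZVP 48.5 kcal/mol: 0.2 kcal/mol apart, within the allowance.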